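I start at the reactant end of the path, with the ring closed. The step as drawn is `N#Cc1cccc([C:2]2=[C:4](C(F)(F)F)[CH2:9][C:7](=[O:8])[CH2:3]2)c1>>N#Cc1cccc([C:2]([C:4](C(F)(F)F)=[CH2:9])=[CH2:3])c1.[C-:7]#[O+:8]`. The step drawn here, read from left to right, is a cheletropic loss of carbon monoxide from a cyclic ketone to a diene.

I count the ring: C2, C4, C9, C7, C3. That makes five atoms. C2 and C4 share the ring's double bond. C7 is the ketone carbon, with O8 double-bonded to it. C9 and C3 are methylene carbons, and each is bonded to C7. C2 carries the aryl ring with its cyano group. C4 carries the trifluoromethyl group. I set both substituents aside, since no bond to them is drawn as changing.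

Now the right-hand side. Two bonds break: C9-C7 and C3-C7. Both belong to C7, so the ring gives up that one atom, and C7 leaves with O8 as carbon monoxide, with C7-O8 rising to a triple bond. What remains is a chain of four carbons: C3, C2, C4, C9. I redraw its bonds. C2-C4 drops to a single bond. C2-C3 rises to a double bond. C9-C4 rises to a double bond. C3 and C9 become the two methylene ends of the diene.

That settles the bookkeeping, and now I need numbers. I fix the conventions: what follows is electronic energy at B3LYP-D3(BJ)/def2-SVP in the gas phase wherever nothing else is named, with each barrier counted from the minimum at the reactant end of the path. Charges are IAO charges and bond orders are Wiberg bond orders in the IAO basis.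

I watch C9-C7 and C3-C7 on the climb. At 23% of the stretch of the path in which the bonds change the electronic energy at B3LYP-D3(BJ)/def2-SVP in the gas phase is 36.8 kcal/mol above the minimum at the reactant end of the path, with C9-C7 at 1.80 Å (bond order 0.78), C3-C7 at 1.80 Å (0.77).

Do C9-C7 and C3-C7 change together, or does one go ahead of the other? Along the path C3-C7 and C9-C7 change together. Along the path the bonds change in one stage.

Where does the transition state lie? The transition state comes at 52% of the stretch of the path in which the bonds change. Judged by how far the bond changes have come, the transition state is central.

How high is that saddle point? The calculation gives a 54.7 kcal/mol barrier in electronic energy above the minimum at the reactant end of the path at B3LYP-D3(BJ)/def2-SVP in the gas phase. Beside it stands a 55.7 kcal/mol barrier in electronic energy above the minimum at the reactant end of the path at ωB97M-V/def2-TZVP//B3LYP-D3(BJ)/def2-SVP in the gas phase.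

I go on along the path and look once more at C9-C7 and C3-C7. At 75% of the stretch of the path in which the bonds change the electronic energy at B3LYP-D3(BJ)/def2-SVP in the gas phase is 48.1 kcal/mol above the minimum at the reactant end of the path, with C9-C7 at 2.38 Å (bond order 0.15), C3-C7 at 2.39 Å (0.15). At 75% of that stretch the path is not yet at its end: the energy there lies 19.2 kcal/mol above the minimum at the product end of the path. The step as a whole carries a 28.9 kcal/mol reaction energy in electronic energy between the minima at the two ends of the path at B3LYP-D3(BJ)/def2-SVP in the gas phase. B3LYP-D3(BJ)/def2-SVP puts this step's reaction energy too high: on the same geometries ωB97M-V/def2-TZVP gives +23.8 kcal/mol.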